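`O=[C:7]=[CH:2]Cl.CC(C)[C:1](C)=[C:6]=O`

Two molecules, and I start with what hangs on them. In one, C2 carries a chlorine and a hydrogen, and C2 is double-bonded to C7, which holds the oxygen. In the other, C1 carries a methyl group and an isopropyl group, and C1 is double-bonded to C6, which holds its own oxygen. So each partner is a chain of three atoms, carbon, carbon, oxygen, joined by two double bonds. I write the step down before going further: `O=[C:7]=[CH:2]Cl.CC(C)[C:1](C)=[C:6]=O>>CC(C)[C@@:1]1(C)[C:7](=O)[C@@H:2](Cl)[C:6]1=O`.

As drawn, from left to right, this step is a [2+2] cycloaddition of two ketenes to a cyclobutane-1,3-dione.

Now I read the labels. Two bonds form: C2-C6 and C7-C1. C2-C7 drops to a single bond, and C1-C6 drops to a single bond. In the drawn product, C1 is bonded to both C6 and C7, and C2 is bonded to the same two carbons. Each of C6 and C7 keeps its oxygen. The chlorine stays on C2. The methyl and isopropyl groups stay on C1. The drawn product holds a four-membered ring. Each new bond joins the carbon with the groups in one molecule to the carbon with the oxygen in the other.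

Which of the two forms first? I take the forecaster's line on that before any number.

The forecaster reasoned that the two alkyl groups would push electron density toward C1. It reasoned that the chlorine would withdraw from C2 and leave C7 a good electrophile. The forecaster concluded that C1 should attack C7 first. C2 would then swing in and close onto C6 only once C7-C1 was largely formed. The forecaster expected a single transition state on a path in two stages. The forecaster judged that this transition state should be central. The forecaster also reasoned that a pair this polarised should have a barrier under that of two identical ketenes. It guessed a figure for that barrier too.

Now I walk the path. Energies need a convention, and I fix it here: unless something else is named, an energy here is an electronic energy at B3LYP-D3(BJ)/def2-SVP in the gas phase, and a barrier is counted from the complex of the two partners. The bonds need a measure as well: bond orders are Wiberg bond orders in the IAO basis and charges are IAO charges.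

Where is the top of the climb? The transition state lies at 21% of the stretch of the path in which the bonds change. What do the two new bonds look like at that top? At 21% of the stretch of the path in which the bonds change the electronic energy at B3LYP-D3(BJ)/def2-SVP in the gas phase is 23.2 kcal/mol above the complex of the two partners, with C2-C6 at 1.86 Å (bond order 0.49), C7-C1 at 2.86 Å (0.11).

How high is the barrier, then? For the barrier itself I take a 23.2 kcal/mol barrier in electronic energy above the complex of the two partners at B3LYP-D3(BJ)/def2-SVP in the gas phase. Right beside it stands a 26.0 kcal/mol barrier in electronic energy above the complex of the two partners at ωB97M-V/def2-TZVP//B3LYP-D3(BJ)/def2-SVP in the gas phase. On the height of the climb, the blind forecast of 17.0 kcal/mol for the barrier in electronic energy above the complex of the two partners at B3LYP-D3(BJ)/def2-SVP in the gas phase lies 6.2 kcal/mol under the calculated value.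

Next, the question I left open. Which of the two new bonds moves first? I take the position of each along the stretch. C2-C6 is half changed at 20% of the stretch of the path in which the bonds change, and C7-C1 is half changed at 61% of that stretch. The sequence comes next. The blind forecast that C7-C1 would change before C2-C6 along the path does not hold: along the path C7-C1 lags behind C2-C6.

The shape of the whole path is the next thing I check. The forecast that the path would run in two stages does not hold: the path has a single stage.

Where does the saddle stand, measured by the changes in the bonds? The forecast that the transition state would be central does not hold: judged by how far the bond changes have come, the transition state is early.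

I go on to the far edge of the stretch and read the same two bonds once more: at 99% of the stretch of the path in which the bonds change the electronic energy at B3LYP-D3(BJ)/def2-SVP in the gas phase is 6.2 kcal/mol below the complex of the two partners, with C2-C6 at 1.52 Å (bond order 0.92), C7-C1 at 1.68 Å (0.82). The point at 99% of that stretch is not the path's end: its energy stands 23.1 kcal/mol above the minimum at the product end of the path. The calculation gives a reaction energy of -29.3 kcal/mol in electronic energy between the minima at the two ends of the path at B3LYP-D3(BJ)/def2-SVP in the gas phase.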